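`COc1ccc(C[S@@H+:9][SiH2-:1])cc1>>COc1ccc(C[S:9][SiH3:1])cc1`

`C1CCC(C[S@@H+:9][SiH2-:1])C1>>C1CCC(C[S:9][SiH3:1])C1`

Taken from left to right as drawn, each of the two reactions is a shift of a hydrogen from sulfur to silicon in the Lewis adduct of a silylene with a single thiol molecule, the second half of the insertion into the S-H bond, computed in the gas phase.

One group is all that separates the two reactions: the 4-methoxyphenyl member carries a 4-methoxyphenyl ring where the cyclopentyl member carries a cyclopentyl ring. Either ring is attached to a methylene carbon, and that carbon is bonded to sulfur, S9. Left-hand side, both members: S9 has three bonds, to the methylene carbon, to Si1 and to H9, plus a positive formal charge; Si1 has a negative formal charge and two hydrogens of its own. Right-hand side, both members: a neutral molecule, with S9 down to two bonds, to the methylene carbon and to Si1, and three hydrogens on Si1, H9 among them. So the right-hand side has the Si1-H9 bond, which the left-hand side lacks, and the S9-H9 bond is gone. Now the position of the changed group, the same on both sides of each reaction: it stands neither on S9 or Si1 nor next to either of them. The methylene carbon lies between the ring and S9, and Si1 is one atom beyond S9.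

A difference of 1.0 kcal/mol or less is too close to call; above that, the lower reaction energy is the more negative or less positive one; a reaction energy is, for both members, the difference between the reactant and the product, each at its lowest located minimum, left-hand side subtracted from right-hand side; neither kind of energy has structures of its own: structures and harmonic frequencies are those of B3LYP-D3(BJ)/def2-SVP; the reaction energies compared come from the single level B3LYP-D3(BJ)/def2-SVP, for the gas phase; each free energy is that of ideal gases at 1 atm and 298.15 K.

The reaction energies in electronic energy are -43.4 kcal/mol (the 4-methoxyphenyl member) and -42.3 kcal/mol (the cyclopentyl member); the difference comes to 1.1 kcal/mol, and the lower value belongs to the 4-methoxyphenyl member.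

Taken in free energy, the reaction energy is -42.1 kcal/mol in the 4-methoxyphenyl member's case and -42.5 kcal/mol in the cyclopentyl member's: a difference of 0.4 kcal/mol, too close to call.

The difference, the cyclopentyl member's reaction energy less the 4-methoxyphenyl member's, is itself a reaction energy: that of a formal exchange, the cyclopentyl member's reaction run forwards and the 4-methoxyphenyl member's run backwards.

The shifts from electronic energy to free energy are +1.3 kcal/mol (the 4-methoxyphenyl member) and -0.2 kcal/mol (the cyclopentyl member); that takes the difference from +1.1 kcal/mol to -0.4 kcal/mol: a change of 1.5 kcal/mol.

For this class the count runs over 123 pairs, which draw on 117 reactions: the median shift of a reaction energy is 1.2 kcal/mol in size, the median change of a difference 0.6 kcal/mol; eight in ten differences change by 1.3 kcal/mol or less; of 60 pairs with a lower member in electronic energy, that member is still the lower in free energy in 30, the other one in none, and the call is too close in 30; this pair is one of the pairs counted for the class.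

If a pair is a new one of this class, estimate the difference in free energy by the one in electronic energy; eight times out of ten the two lie within 1.3 kcal/mol; of the 60 ranked pairs the ranking survives in 30; single reaction energies are shifted at least twice as much, 1.2 kcal/mol against 0.6 kcal/mol in the median; agreement between the two settings is counted; the accuracy of the harmonic treatment is a separate matter.

Held against that rule, this pair's difference changes by 1.5 kcal/mol, outside the rule's 1.3 kcal/mol; the ranking that can be given in electronic energy, with the 4-methoxyphenyl member lower, is too close to call in free energy.

How often such an estimate holds was counted on some computed cases of the class; for further cases it may hold less often.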